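Notes to self, diazo plus alkyne cycloaddition. Start at the reactant end, with every bond still as drawn. The two partners are `COC(=O)[C:9](C#N)=[N+:4]=[N-:1]` and `CO[C:6]#[CH:2]`. In the diazo compound, C9 carries the ester group, the cyano group and the diazo unit, in which C9 is joined to N4 and N4 to the terminal N1. N4 is drawn with the positive formal charge and N1 with the negative one. In the alkyne, C6 carries the methoxy group and C2 is the end with the hydrogen.

The product is `COC(=O)[C@@:9]1(C#N)[N:4]=[N:1][C:6](OC)=[CH:2]1`, a ring of five atoms: C9, N4, N1, C6, C2. To get there, C9-C2 forms and N1-C6 forms. The drawn structures also show that C9-N4 drops to a single bond, and that the triple bond C2-C6 ends up as a double bond. C9 keeps both its substituents and becomes a stereocentre in the ring. The reacting atoms make a ring of five atoms at the transition state, and there the ester carbonyl group is s-trans to the reacting C9-N4 double bond.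

Questions to carry along the path. Where on the path does the transition state lie? How far have the two new bonds come there, and does either of them stand further along than the other? How high is the barrier? Does the path have one stage or several?

Conventions, said once. On energies: unless something else is named, an energy here is an electronic energy at B3LYP-D3(BJ)/def2-SVP in the gas phase, and a barrier is counted from the complex of the two partners. On bonding: bond orders are Wiberg bond orders in the IAO basis.

Now the walk. Near the start, the thing to look at is the pair of gaps between the partners, C9 to C2 and N1 to C6: at 2% of the stretch of the path in which the bonds change the electronic energy at B3LYP-D3(BJ)/def2-SVP in the gas phase is 15.0 kcal/mol above the complex of the two partners, with C9-C2 at 2.60 Å (bond order 0.05), N1-C6 at 2.48 Å (0.06).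

Next thing to look at is the top of the profile and where it sits. The transition state lies at 32% of the stretch of the path in which the bonds change. By the calculation's own measure, judged by how far the bond changes have come, the transition state is early. The same pair of contacts there: at 32% of the stretch of the path in which the bonds change the electronic energy at B3LYP-D3(BJ)/def2-SVP in the gas phase is 22.9 kcal/mol above the complex of the two partners, with C9-C2 at 2.30 Å (bond order 0.26), N1-C6 at 2.15 Å (0.30). On the comparison of the two, at the transition state, N1-C6 and C9-C2 are about equally far along.

For the height, the geometry level yields a 22.9 kcal/mol barrier in electronic energy above the complex of the two partners at B3LYP-D3(BJ)/def2-SVP in the gas phase. The single point on the same geometry comes out as a 24.8 kcal/mol barrier in electronic energy above the complex of the two partners at ωB97M-V/def2-TZVP//B3LYP-D3(BJ)/def2-SVP in the gas phase.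

Past the top, I want the midpoint of each new bond. C9-C2 is half changed at 49% of the stretch of the path in which the bonds change. N1-C6 is half changed at 49% of that stretch. As for the overall form of the profile, the path runs in one stage.

Last stop is the product end, where the ring is the thing to check, again through the same two contacts: at 98% of the stretch of the path in which the bonds change the electronic energy at B3LYP-D3(BJ)/def2-SVP in the gas phase is 30.4 kcal/mol below the complex of the two partners, with C9-C2 at 1.60 Å (bond order 0.94), N1-C6 at 1.52 Å (0.98).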